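`FC(F)[C:2]1=[CH:7][C@@H:8](c2ccccc2)[N:5]=[N:4][CH2:6]1>>FC(F)[C:2](/[CH:7]=[CH:8]/c1ccccc1)=[CH2:6].[N:5]#[N:4]`

`COC(=O)O[C:2]1=[CH:7][C@H:8](c2ccccc2)[N:5]=[N:4][CH2:6]1>>COC(=O)O[C:2](/[CH:7]=[CH:8]/c1ccccc1)=[CH2:6].[N:5]#[N:4]`

Read from left to right, both reactions drawn here are of one class: each is a retro-Diels-Alder loss of dinitrogen from a 3,6-dihydropyridazine to a diene.

Both members start from a six-membered ring that holds two adjacent nitrogens and carries a phenyl group. In each, C2 is double-bonded to C7, C7 is singly bonded to C8, and C8 bears the phenyl group and one hydrogen. C8 is bonded to N5, N5 is double-bonded to N4, N4 is bonded to the methylene carbon C6, and C6 is bonded to C2. The bonds that break are C8-N5 and C6-N4, and these two breaks free N4 and N5 from the carbon chain. N4-N5 rises to a triple bond, which gives dinitrogen as one product. In the remaining chain, C7-C2 drops to a single bond, while C8-C7 and C2-C6 each rise to a double bond. The second product is therefore an open-chain diene with a terminal methylene at C6 and the phenyl group on C8. The one group that differs is the substituent on C2. The difluoromethyl member has a carbon bearing two fluorines and one hydrogen there, and the methoxycarbonyloxy member has an oxygen linked to a carbonyl carbon that bears a methoxy group. C2 keeps all three of its neighbours, and the group stays on it. C2 is directly bonded to C6, an atom that loses a bond, and C7 lies between C2 and C8.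

Electronic energy and the gas phase apply to every barrier here; the two barriers have the same kind of zero: the reactant at its lowest located minimum; which barrier is the lower is said only for gaps over 1.0 kcal/mol; one set of geometries, from B3LYP-D3(BJ)/def2-SVP, serves both levels. At B3LYP-D3(BJ)/def2-SVP the calculation gives 6.1 kcal/mol for the difluoromethyl member and 8.6 kcal/mol for the methoxycarbonyloxy member: the difluoromethyl member has the lower barrier, by 2.5 kcal/mol. At ωB97M-V/def2-TZVP, the difluoromethyl member has a barrier of 10.5 kcal/mol and the methoxycarbonyloxy member one of 11.7 kcal/mol; between the two lies a gap of 1.2 kcal/mol, the difluoromethyl member being the lower. The change from B3LYP-D3(BJ)/def2-SVP to ωB97M-V/def2-TZVP moves the difluoromethyl member's barrier by +4.4 kcal/mol and the methoxycarbonyloxy member's by +3.1 kcal/mol; the methoxycarbonyloxy member's barrier less the difluoromethyl member's makes a gap of +2.5 kcal/mol before the change and of +1.2 kcal/mol after, a move of 1.3 kcal/mol. Among 315 counted pairs that 253 reactions of the class form, the same change of level moves a barrier by 3.4 kcal/mol in the median and a pair's gap by 0.4 kcal/mol, sizes without sign; eight of ten gaps move by 0.8 kcal/mol or less; of the 144 pairs whose gap is called at B3LYP-D3(BJ)/def2-SVP, the order at ωB97M-V/def2-TZVP is the same in 120, the reverse in none and too close to call in 24; this pair is among those counted. With a further pair of the class in view, the gap at ωB97M-V/def2-TZVP is usually found within 0.8 kcal/mol of the gap at B3LYP-D3(BJ)/def2-SVP; a barrier by itself moves by 3.4 kcal/mol in the median, at least twice as far as a gap (0.4 kcal/mol); how true either level is lies outside these numbers. Worked on this pair: a move of 1.3 kcal/mol, beyond the allowance of 0.8 kcal/mol; and the order stands: the lower barrier is the difluoromethyl member's at B3LYP-D3(BJ)/def2-SVP and at ωB97M-V/def2-TZVP.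

How often such an estimate holds was counted on some computed cases of the class; for further cases it may hold less often.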